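`c1ccc([C:3]2=[C:4](C3CC3)[C:8](=[O:6])[C:7](=[O:2])[O:9]2)cc1`

A: A phenyl group sits on C3 and a cyclopropyl group on C4, and C3 and C4 share the ring's double bond. C8, next to C4, carries the carbonyl oxygen O6; C7, next to C8, carries the carbonyl oxygen O2; and O9 joins C7 to C3, so the ring has five members, four carbons and one oxygen. The whole step as drawn is `c1ccc([C:3]2=[C:4](C3CC3)[C:8](=[O:6])[C:7](=[O:2])[O:9]2)cc1>>[O+:2]#[C-:7].c1ccc([C:3](=[O:9])[C:4](C2CC2)=[C:8]=[O:6])cc1`.

B: C7 then has three neighbours: O2, O9 and C8. What has to happen for it to leave?

A: It has to give up both of its ring bonds. O9-C7 breaks and C7-C8 breaks, and C7 departs with O2 as carbon monoxide, `[C-]#[O+]`.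

B: What remains of the ring?

A: An open chain of C3, C4 and C8, with O9 at one end and O6 at the other: `O=C=C(C(=O)c1ccccc1)C1CC1`.

B: How must the bonds along that chain change?

A: O9 keeps C3, and O9-C3 rises to a double bond. C4-C3 drops to a single bond. C8-C4 rises to a double bond.

B: So a phenyl ketone at C3 and a ketene at C4 and C8?

A: Yes: C3 bears the phenyl group and the carbonyl oxygen O9, while C4, C8 and O6 make up the ketene unit, with the cyclopropyl group on C4.

B: Does any new bond form between atoms that were apart in the reactant?

A: None does: two bonds break, and every other bond in the products is already present in the ring as drawn.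

B: How high is this step?

A: Each number in a solvent rests on single points at the gas-phase geometries, in electronic energy at B3LYP-D3(BJ)/def2-SVP, and is set against the gas phase; the barrier is counted from the minimum at the reactant end of the path; up to 0.5 kcal/mol counts as about the same. The calculation finds a barrier of 35.3 kcal/mol in the gas phase for this step.

B: The conductor-like model raises the barrier by 2.8 kcal/mol in acetonitrile and raises it by 1.5 kcal/mol in toluene.

A: The cyclopropyl group stays on C4 in the product as drawn.

B: SMD raises the barrier by 4.1 kcal/mol in acetonitrile and raises it by 2.7 kcal/mol in toluene.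

A: The phenyl group likewise stays on C3.

B: Between the conductor-like model and SMD the barrier differs most for acetonitrile: by 1.3 kcal/mol, SMD's being the higher.

A: By charge is meant the IAO charge.

B: The labelled atoms are the ring atoms C3, C4, C8, C7 and O9 and the carbonyl oxygens O2 and O6; at them O9-C7 and C7-C8 break, O9-C3 and C8-C4 each rise to a double bond, C7-O2 rises to a triple bond, and C4-C3 drops to a single bond.

A: Signs aside, the labelled atoms bear about as much charge at the transition state as at the reactant end of the path. In every 100 steps computed alike whose labelled atoms bear about as much charge, signs aside, at the transition state, acetonitrile in the conductor-like model lowers the barrier in 46, raises it in 18 and leaves it about the same in 36: this step belongs to the 18 with the higher barrier; in SMD acetonitrile raises this step's barrier.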